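This account starts from the bonds made and broken in the step below. `[Rh+2:6]<-1<-2<-3<-4(<-[c]5([c]4(C)[c-]3(C)[c]2([c]15C)C)C)(<-[n:5]1c(nccc1-c1[cH:1]c(ccc1)NC(=O)c1cccnc1)NC(=O)C)[O:3]C(C)=[O:4]>>[Rh+2:6]<-1<-2<-3<-45(<-[c]6([c]1([c]4([c]3([c-]26C)C)C)C)C)(<-[O:3]=C(C)[OH:4])<-[n:5]1c(NC(C)=O)nccc1-c1[c:1]5c(ccc1)NC(=O)c1cnccc1` By the drawing, Rh6-C1 and H1-O4 form, and C1-H1 breaks. Arrows mark atoms through which ligands lend electrons to the metal, and neighbouring carbons with arrows are held side-on as one unit. In the starting complex Rh6 bears pentamethylcyclopentadienyl and acetate. The pyrimidine ring adds its own hold on the metal through N5, and C1 stands on the aryl ring between the pyrimidine-bearing carbon and the amide-bearing carbon. The step is a carbon-hydrogen cleavage at rhodium in which a bound carboxylate takes the hydrogen. The system is a singly charged cation, taken without a counterion. The source of both geometries and energies is OrbMol v2, a neural network potential. The start is the form with one carboxylate arm free, and the cost of getting there from the chelate is not counted. This is a single step of the cycle, from a complex taken as formed. In the end form, Rh6, N5 and C1 belong to one metallacycle, and acetic acid stays on the metal through O3.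

Given the drawing, the kind of step and a note on the starting form, and no number, the forecaster took the metal for a crowded, electron-poor cationic centre and the free O4 for a well-placed internal base. It pictured one concerted cyclic transfer, in which O4 pulled H1 away as the metal approached C1, while the acetate stayed attached through O3. It judged such saddle points fairly synchronous, with a moderately stretched C1-H1 bond and a contact between Rh6 and C1 somewhat longer than in the finished metallacycle. It then saw that metalation at the flanked C1 forced the aryl ring toward the plane of the pyrimidine and pushed the amide against the methylated ring. The acetamido group beside N5 seemed to add strain, and a possible hydrogen bond from it to the acetate might steady the starting minimum, and for these reasons it placed the barrier above that of a typical case. For the product, it weighed the strong metal-aryl bond against the lost carbon-hydrogen bond and the weaker hold on neutral acetic acid, and it let crowding and the lost charged contact leave the step mildly uphill.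

The calculation answers in energies and then in distances. OrbMol v2 aims to copy ωB97M-V/def2-TZVPD; a small network trained at that level on like steps corrected the electronic energies. Electronic energies hold no zero-point energy, while a hydrogen moves in this step. Barriers start from the starting minimum, in gas-phase electronic energy. The profile begins with a climb of 7.4 kcal/mol to the saddle point. A single initial conformer stands behind the barrier. On the barrier the forecaster said 19.0 kcal/mol, which is 11.6 kcal/mol too high. The end lies 10.8 kcal/mol below the start, and the profile ends with a barrier of 18.2 kcal/mol for the way back. The forecast of 5.0 kcal/mol for end minus start ended up 15.8 kcal/mol too high.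

The transfer of H1 to O4 comes next. At the saddle point H1-O4 is 1.29 Å, in the product form 0.98 Å, and at the transition state the angle C1-H1-O4 comes to 167°. The atoms held on the metal follow. At the transition state Rh6-N5 stands at 2.14 Å; it is 2.23 Å in the reactant form and 2.14 Å in the product form. Rh6-O3 is 2.04 Å in the reactant form, 2.09 Å in the transition state and 2.13 Å in the product form. At the transition state the angle O3-Rh6-C1 comes to 99°, and the angle N5-Rh6-C1 is 76° at the saddle point and 79° in the product form. The remaining verdicts concern the two distances that the forecaster named. At the saddle point Rh6-C1 reads 2.29 Å; it is 3.01 Å in the reactant form and 2.05 Å in the product form. The guess of 2.27 Å for Rh6-C1 in the transition state proved 0.02 Å too short. C1-H1 runs from 1.09 Å in the reactant form to 1.34 Å at the transition state. On C1-H1 at the saddle the forecaster gave 1.36 Å, which is 0.02 Å too long.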